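`CS[c:6]1o[cH:8][cH:5][cH:7]1.CO/[CH:2]=[CH:4]/C#N`

Each of the four reactions starts from a furan with one group on C6, a ring carbon next to the ring oxygen, while C8, the other carbon next to that oxygen, carries a hydrogen. The partner in every case is the alkene `CO/[CH:2]=[CH:4]/C#N`, with a methoxy group on C2 and a cyano group on C4. The pairing of atoms is fixed as drawn: C6 bonds to the methoxy-bearing C2, and C8 bonds to the cyano-bearing C4. With the methylthio group the reaction is written `CS[c:6]1o[cH:8][cH:5][cH:7]1.CO/[CH:2]=[CH:4]/C#N>>CO[C@@H:2]1[C@:6]2(SC)O[C@@H:8]([CH:5]=[CH:7]2)[C@H:4]1C#N`. C6-C2 and C8-C4 are the two bonds that form, and the reacting atoms form a ring of six atoms at the transition state. In the same step C7-C5 rises to a double bond, while C6-C7, C5-C8 and C2-C4 each drop to a single bond. The ring oxygen stays bonded to C6 and C8 and ends as a bridge across the new six-membered carbon ring of the product `CO[C@H:2]1[C@H:4](C#N)[C@@H:8]2[CH:5]=[CH:7][C@@:6]1(SC)O2`. C2, C4, C6 and C8 each end up with four single bonds.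

The group on C6 is what distinguishes the four furans: `CS[c:6]1[cH:7][cH:5][cH:8]o1` in the methylthio member, `Br[c:6]1[cH:7][cH:5][cH:8]o1` in the bromo member, `Cl[c:6]1[cH:7][cH:5][cH:8]o1` in the chloro member and `CO[c:6]1[cH:7][cH:5][cH:8]o1` in the methoxy member. The group that varies stands directly on a reacting atom. As drawn, the members fall into two pairs. The methylthio and methoxy members join C6 to sulfur or oxygen, which in turn carries a methyl group, and the bromo and chloro members join C6 to a single halogen atom. In the methoxy member, the new bond C6-C2 joins two carbons that each bear a methoxy group.

From these structures the forecaster reasoned that the cyano group would make the alkene the electron-poor partner. The barrier was then expected to depend mainly on how strongly the group on C6 would feed electron density into the furan. The forecaster argued that the methoxy group would be the strongest donor of the four and would give the lowest barrier. That group was expected to raise the furan's highest occupied orbital the most. The methylthio group should come next, since its sulfur lone pair was expected to overlap poorly with the carbon pi system while its inductive withdrawal should stay weak. The forecaster thought that the two halogens would withdraw more by induction than they would donate, and that they would make the furan a poorer partner. The forecaster judged that chlorine would be the better donor and the smaller atom, so the chloro member should lie below the bromo member at the top of the series.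

Energies come in at this point. What follows is electronic energy at ωB97M-V/def2-TZVP on geometries from B3LYP-D3(BJ)/def2-SVP in the gas phase wherever nothing else is named, with each barrier counted from the separated molecules. Each member's transition state is the endo one; the exo paths are not compared here. Now the four barriers. The blind forecast that the barriers would rise in the order the methoxy member, the methylthio member, the chloro member and the bromo member stays open: the calculation does not settle it: in rising order of the barrier in electronic energy above the separated molecules at ωB97M-V/def2-TZVP//B3LYP-D3(BJ)/def2-SVP in the gas phase: the bromo member, 26.8 kcal/mol, and the chloro member, 27.0 kcal/mol, and the methoxy member, 27.1 kcal/mol, and the methylthio member, 27.8 kcal/mol, about the same. The series spans a range of 1.0 kcal/mol between the lowest and the highest value of the barrier in electronic energy above the separated molecules at ωB97M-V/def2-TZVP//B3LYP-D3(BJ)/def2-SVP in the gas phase in the series. Beside that figure stands a range of 0.6 kcal/mol between the lowest and the highest value of the barrier in electronic energy above the separated molecules at B3LYP-D3(BJ)/def2-SVP in the gas phase in the series.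

Does the reaction energy change from member to member along with the barrier? In rising order of the reaction energy in electronic energy between the separate, relaxed molecules of the two sides at ωB97M-V/def2-TZVP//B3LYP-D3(BJ)/def2-SVP in the gas phase: the methoxy member, -10.3 kcal/mol; the bromo member, -9.2 kcal/mol, and the chloro member, -9.2 kcal/mol, about the same; the methylthio member, -8.0 kcal/mol.

Attention now moves to the saddle point, where the two forming bonds can be compared by length within each member. C6-C2 at the transition state of the methylthio member, 2.09 Å, and C8-C4, 2.07 Å, are about the same. For the halogens, C6-C2 at the transition state of the bromo member, 2.07 Å, is shorter than C8-C4, 2.12 Å, and C8-C4 at the transition state of the chloro member, 2.12 Å, is longer than C6-C2, 2.07 Å. Then comes the furan with oxygen on C6: C6-C2 at the transition state of the methoxy member, 2.06 Å, and C8-C4, 2.09 Å, are about the same.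

A second measure at the saddle point comes from the bond orders. By bond order is meant the Wiberg bond order in the IAO basis, at B3LYP-D3(BJ)/def2-SVP. C6-C2 has made 51% of its change in bond order at the transition state of the methylthio member, and C8-C4 has made 50% of its change in bond order. C6-C2 has made 51% of its change in bond order at the transition state of the bromo member, while C8-C4 has made 47% of its change in bond order. At the transition state of the bromo member, C6-C2 and C8-C4 are about equally far along. C6-C2 has made 50% of its change in bond order at the transition state of the chloro member, while C8-C4 has made 46% of its change in bond order. C6-C2 has made 50% of its change in bond order at the transition state of the methoxy member, and C8-C4 has made 49% of its change in bond order. In terms of position along the path, the transition state is central in all four members.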